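The bonds that have to be made and broken carry their atom labels in the reaction as drawn: `[CH3:1][OH:4].C[C:7](C)=[N:2]c1cccc(C#N)c1>>[CH2:1]=[O:4].C[CH:7](C)[NH:2]c1cccc(C#N)c1`. The step drawn here, read from left to right, is an uncatalysed transfer of two hydrogens from an alcohol to an imine.

The two bonds that break are H1-C1 and O4-H4, both in the alcohol, and the two that form are H1-C7 and H4-N2, both at the atoms of the imine double bond. On the left of the equation H1 is bonded to C1 and H4 to O4; on the right the former H1 is bonded to C7 and the former H4 to N2. The alcohol is methanol. C1 carries three hydrogens, H1 among them, and a single bond to O4, and O4 carries H4. Of the three hydrogens on C1, H1 alone moves, and the other two stay on C1 as drawn. The imine has its double bond between C7 and N2. C7 carries two methyl groups and bears no hydrogen. N2 carries a benzene ring of six carbons and also bears no hydrogen. That ring has a cyano group at the carbon meta to the one bonded to N2, and none of the atoms of that group is labelled. All four species are neutral as drawn, with no formal charge on any atom. C1-O4 rises to a double bond, which makes the first product formaldehyde, with two hydrogens left on C1. C7-N2 drops to a single bond, which makes the second product a secondary amine: C7 now bears the former H1 beside its two methyl groups, and N2 now bears the former H4 beside C7 and the benzene ring. The methyl groups, the benzene ring and the cyano group stand unchanged on the right of the equation.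

In this class two molecules meet at the saddle point; level, geometries and harmonic frequencies: B3LYP-D3(BJ)/def2-SVP; ideal gases, 298.15 K, 1 atm each; barriers count from the separated molecules. Added here are the changes in zero-point energy and thermal enthalpy and the entropy term, which is minus the temperature times the change in entropy. A correction of +12.3 kcal/mol leads from 19.3 kcal/mol in electronic energy to 31.6 kcal/mol in free energy. Two molecules become one unit at the saddle point, so free motion turns into vibration: the entropy term alone comes to +14.4 kcal/mol. In the 76 reactions counted for this class the median correction is +10.6 kcal/mol, four in five from +10.0 kcal/mol to +12.3 kcal/mol; here it lies at the upper end of that range. What to try on a further reaction of the class: add 10.6 kcal/mol, allow a margin of 1.7 kcal/mol; at least four cases in five stayed inside that. Here: 29.9 kcal/mol by the sum, 31.6 kcal/mol by the calculation: 1.7 kcal/mol apart, inside the margin.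

How often such an estimate holds was counted on some computed cases of the class; for further cases it may hold less often.

B3LYP-D3(BJ)/def2-SVP puts this step's electronic barrier too low: on the same geometries ωB97M-V/def2-TZVP gives 31.0 kcal/mol.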